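Notes to self on the sulfenate step: `N#Cc1ccc([C:4]#[C:3][CH2:7][O:2][S:8]c2ccccc2)cc1>>N#Cc1ccc([C:4](=[C:3]=[CH2:7])[S@:8](c2ccccc2)=[O:2])cc1`. As drawn, C4 carries a benzene ring with a cyano group para to it and is triple-bonded to C3. C3 is joined to the methylene carbon C7, C7 to O2 and O2 to S8, and S8 carries an unsubstituted phenyl ring. Comparing the two sides, C4-S8 forms and C7-O2 breaks. C3-C7 rises to a double bond, O2-S8 rises to a double bond, and C4-C3 goes from triple to double. The product has C4, C3 and C7 as an allene with C3 in the middle, and S8 is bound to C4, O2 and the phenyl ring. The reacting atoms form a ring of five atoms at the transition state.

As drawn, from left to right, this step is a [2,3]-sigmatropic rearrangement of a propargylic sulfenate to an allenyl sulfoxide.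

The forecaster reasoned that the lone pair on S8 would reach for C4 as the carbon-oxygen bond loosened. It expected the cyano-bearing ring to make C4 a better partner for that lone pair, probably mistakenly, since such a ring makes the far carbon, C3, the more electrophilic end of the alkyne. The forecaster concluded that the climb should be easy. For the overall energy, the new sulfur-oxygen double bond was expected to be the large gain. The forecaster assumed that turning an alkyne into an allene would pay part of it back. It expected the lost carbon-oxygen bond to cost some of that gain as well. The forecaster concluded that the step should release energy overall.

Now the numbers, with one convention for these notes: unless the sentence names something else, read every energy as electronic energy at ωB97M-V/def2-TZVP on geometries from B3LYP-D3(BJ)/def2-SVP in the gas phase and every barrier as measured from the minimum at the reactant end of the path. In the calculation the step needs a barrier that comes to 25.0 kcal/mol above the minimum at the reactant end of the path, in electronic energy at ωB97M-V/def2-TZVP//B3LYP-D3(BJ)/def2-SVP in the gas phase. On the height of this climb, the blind forecast of 18.0 kcal/mol for the barrier in electronic energy above the minimum at the reactant end of the path at ωB97M-V/def2-TZVP//B3LYP-D3(BJ)/def2-SVP in the gas phase turned out 7.0 kcal/mol too low.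

Next, the same saddle point under other methods. Level after level on the same structures (the saddle point and the minima on both sides, from B3LYP-D3(BJ)/def2-SVP), the barrier in electronic energy above the minimum at the reactant end of the path in the gas phase reads 22.5 kcal/mol at B3LYP-D3(BJ)/def2-SVP, 24.3 kcal/mol at B3LYP/6-31G(d), 21.1 kcal/mol at B3LYP-D3(BJ)/6-31G(d), 30.8 kcal/mol at ωB97X-D/def2-SVP and 25.0 kcal/mol at ωB97M-V/def2-TZVP. Taking the shifts one at a time, going from B3LYP-D3(BJ)/def2-SVP to B3LYP/6-31G(d)//B3LYP-D3(BJ)/def2-SVP, in electronic energy in the gas phase, raises the barrier, counted from the minimum at the reactant end of the path, by 1.8 kcal/mol. Next, going from B3LYP-D3(BJ)/def2-SVP to B3LYP-D3(BJ)/6-31G(d)//B3LYP-D3(BJ)/def2-SVP, in electronic energy in the gas phase, lowers the barrier, counted from the minimum at the reactant end of the path, by 1.4 kcal/mol. The third shift is the one with the other functional family: going from B3LYP-D3(BJ)/def2-SVP to ωB97X-D/def2-SVP//B3LYP-D3(BJ)/def2-SVP, in electronic energy in the gas phase, raises the barrier, counted from the minimum at the reactant end of the path, by 8.3 kcal/mol.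

Solvent comes last. With the polar medium, the barrier, counted from the minimum at the reactant end of the path, moves by 0.4 kcal/mol on the way from the gas phase into a conductor-like polarizable continuum model of acetonitrile, at B3LYP-D3(BJ)/def2-SVP, in electronic energy: the two values count as about the same. Alongside it, the barrier, counted from the minimum at the reactant end of the path, moves by 0.4 kcal/mol on the way from the gas phase into the SMD (solvation model based on density) continuum model of acetonitrile, at B3LYP-D3(BJ)/def2-SVP, in electronic energy: the two values count as about the same. In the second solvent, the barrier, counted from the minimum at the reactant end of the path, moves by 0.2 kcal/mol on the way from the gas phase into a conductor-like polarizable continuum model of toluene, at B3LYP-D3(BJ)/def2-SVP, in electronic energy: the two values count as about the same. Beside that, the barrier, counted from the minimum at the reactant end of the path, moves by 0.4 kcal/mol on the way from the gas phase into the SMD (solvation model based on density) continuum model of toluene, at B3LYP-D3(BJ)/def2-SVP, in electronic energy: the two values count as about the same.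

That leaves where the step leads. The step has a reaction energy that comes to 1.8 kcal/mol between the minima at the two ends of the path, in electronic energy at ωB97M-V/def2-TZVP//B3LYP-D3(BJ)/def2-SVP in the gas phase. The same minima give a reaction energy that comes to 10.9 kcal/mol between the minima at the two ends of the path, in electronic energy at B3LYP-D3(BJ)/def2-SVP in the gas phase. The blind forecast of -15.0 kcal/mol for the reaction energy in electronic energy between the minima at the two ends of the path at ωB97M-V/def2-TZVP//B3LYP-D3(BJ)/def2-SVP in the gas phase turned out 16.8 kcal/mol too low. By experiment this kind of rearrangement runs downhill, even where a calculation makes it uphill: in solution, propargylic sulfenates as a rule turn wholly into the allenyl sulfoxides.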